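`[H]/N=[C:3](\[N:1]=C)[NH:2][C:6]#N`

On C3 of the open-chain reactant `[H]/N=[C:3](\[N:1]=C)[NH:2][C:6]#N` sit three nitrogens: an imine nitrogen bearing one hydrogen, N1 with its methylene end, and N2, which bears one hydrogen and the cyano group through C6. The step as drawn is `[H]/N=[C:3](\[N:1]=C)[NH:2][C:6]#N>>C=[N:1][C:6]#N.N=[C:3]=[NH:2]`. The steps classed with this one are steps that start from one molecule, taken from a public data set and computed anew; they share one pattern of bonds with it: a carbon-nitrogen bond forms, two carbon-nitrogen bonds break and a carbon-nitrogen single bond becomes a double bond. The sorting looks at the changing bonds and at which of them share an atom, at nothing beyond in the molecule; the members hold up to 10 non-hydrogen atoms. Apart from these groups, the four reacting atoms carry nothing else. The cyano group leaves N2 for N1: the N2-C6 bond breaks and the N1-C6 bond forms. The C3-N1 bond breaks in the same step, and the one molecule comes apart into two. At the saddle point N1, C3, N2 and C6 stand in a ring of four atoms. The N2-C3 bond rises to a double bond. The two products are the imine `C=[N:1][C:6]#N`, whose N1 now bears the cyano group, and the carbodiimide `N=[C:3]=[NH:2]`, whose C3 now bears two nitrogens, each joined to it by a double bond and each carrying one hydrogen. The geometries come from B3LYP-D3(BJ)/def2-SVP; the barriers, electronic energies in the gas phase, count from the minimum at the reactant end of the path. At M06-2X/def2-TZVP this step's barrier is 60.3 kcal/mol, at ωB97M-V/def2-TZVP 60.1 kcal/mol: a move by -0.2 kcal/mol. Eight of ten of the 162 steps of its class computed alike show a move between -1.9 kcal/mol and -0.5 kcal/mol, with a median of -1.2 kcal/mol: this step lies over the upper end of that span. Take the barrier at M06-2X/def2-TZVP of a next step computed alike and add the median of its class; the barrier at ωB97M-V/def2-TZVP should lie within 0.7 kcal/mol of that: in the class itself that held for eight of ten or more of the steps. This step's own two misses: 0.2 kcal/mol with nothing added, 1.0 kcal/mol with the median added (59.1 kcal/mol against 60.1 kcal/mol); the second is outside the allowance; for this one step adding the median widens the miss. This step is one of the 162 steps counted.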